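The forecaster pictured one ring closing from two molecules: `C/[C:3](C1CC1)=[S+:2]\[O-:4].CC(=O)[C:1]#[CH:8]>>CC(=O)[C:1]1=[CH:8][O:4][S:2][C@:3]1(C)C1CC1`. You are looking at exactly what it looked at, so keep your eye on the labels.

As drawn, from left to right, this step is a 1,3-dipolar cycloaddition of a sulfine (a thiocarbonyl oxide) to an alkyne.

Partner A is `C/[C:3](=[S+:2]\[O-:4])C1CC1`, which bears S2, C3 and O4, and partner B is `[CH:8]#[C:1]C(C)=O`, which bears C1 and C8.

What can you read off the drawing before any calculation? In partner A, C3 carries a methyl group and a cyclopropyl group and is double-bonded to S2. S2 carries O4, with the formal plus on sulfur and the formal minus on oxygen. In partner B, C1 carries the acetyl group, and C8 is the alkyne end that bears only a hydrogen. Two bonds form, C3-C1 and O4-C8. C3-S2 drops to a single bond, and C1-C8 drops to a double bond. Follow the atoms round the product and you count a five-membered ring: C1, C8, O4, S2 and C3.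

Now think along with the forecaster. Which of the two new bonds should come on faster? The forecaster reasoned that C3 and C1 both carry substituents and that bringing them together would be costly. It expected C3-C1 to lag at the transition state. The forecaster reasoned that O4 is small and holds the negative charge of the dipole, and that C8 is the unsubstituted end and the electrophilic position of partner B through its ketone. It expected O4-C8 to be clearly the shorter of the two distances at the transition state.

How high should the barrier be? The forecaster argued that a good alkyne partner and a good oxygen nucleophile would pull it down. It argued that the new quaternary carbon at C3, a loss of dipole stabilization and the bending of the linear alkyne would push it up. It judged that this upward load would nudge its figure a little higher.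

And where should the saddle point sit on the path? The forecaster concluded that one bond would have come a good way and the other would only be starting, and that the transition state would be central.

Now open the calculation. The path runs in one stage.

Take the new carbon-carbon bond: the optimised structure has C3-C1 at 2.79 Å at the transition state. The forecast of 2.45 Å for C3-C1 was 0.34 Å too short.

On the oxygen side of the ring, the same structure has O4-C8 at 1.74 Å. The forecast of 2.05 Å for O4-C8 was 0.31 Å too long.

Where do these two bonds finish? The finished ring has C3-C1 at 1.53 Å at the product end of the path and O4-C8 at 1.34 Å.

Let us turn from distances to electrons. Charges are IAO charges and bond orders are Wiberg bond orders in the IAO basis, at B3LYP-D3(BJ)/def2-SVP. The saddle point carries C3-C1 with a bond order of 0.13 at the transition state and O4-C8 with a bond order of 0.54. The other three ring bonds on your list stand at C3-S2 with a bond order of 1.37, C1-C8 with a bond order of 2.29 and S2-O4 with a bond order of 1.03. Put the two new bonds on a scale from start to finish: C3-C1 has made 14% of its change in bond order, and O4-C8 has made 46% of its change in bond order. The two forming bonds have made 30% of their change in bond order on average.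

So where on the path are you? The blind forecast that the transition state would be central does not hold: the transition state is early.

Which way does charge travel? Look at the frontier orbitals: the gap from the HOMO of partner A to the LUMO of partner B at B3LYP-D3(BJ)/def2-SVP, 4.5 eV, is smaller than the gap from the HOMO of partner B to the LUMO of partner A at B3LYP-D3(BJ)/def2-SVP, 5.6 eV. Partner A has given up 0.24 e of charge at the transition state, and partner B has taken up 0.24 e of charge at the transition state. Watch one atom of each new contact on the way up: O4 goes from a charge of -0.82 e on O4 at the reactant end of the path to a charge of -0.61 e on O4 at the transition state, and C1 goes from a charge of -0.10 e on C1 at the reactant end of the path to a charge of -0.19 e on C1 at the transition state.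

That leaves the energies. Barriers are counted from the complex of the two partners; unless something else is named they are given in electronic energy, in the gas phase, at B3LYP-D3(BJ)/def2-TZVP//B3LYP-D3(BJ)/def2-SVP. Across the whole step, the computed figure is a reaction energy of -41.3 kcal/mol in electronic energy between the minima at the two ends of the path at B3LYP-D3(BJ)/def2-TZVP//B3LYP-D3(BJ)/def2-SVP in the gas phase.

And the climb itself? The calculation gives a barrier in electronic energy above the complex of the two partners at B3LYP-D3(BJ)/def2-TZVP//B3LYP-D3(BJ)/def2-SVP in the gas phase that comes to 21.8 kcal/mol. The blind forecast of 17.0 kcal/mol for the barrier in electronic energy above the complex of the two partners at B3LYP-D3(BJ)/def2-TZVP//B3LYP-D3(BJ)/def2-SVP in the gas phase was 4.8 kcal/mol too low.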